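`CC(C)(C)O[C@@H:4]([CH2:7][CH:1]=[CH2:5])[CH:3]=[CH2:2]`

What becomes of this rearrangement when the group on C4 is tert-butoxy in one molecule and nitro in the other, with nothing else changed?

We write the tert-butoxy member on the board as `CC(C)(C)O[C@@H:4]([CH2:7][CH:1]=[CH2:5])[CH:3]=[CH2:2]>>CC(C)(C)O/[CH:4]=[CH:3]\[CH2:2][CH2:5][CH:1]=[CH2:7]`, and beneath it the nitro member, `O=[N+]([O-])[C@H:4]([CH2:7][CH:1]=[CH2:5])[CH:3]=[CH2:2]>>O=[N+]([O-])/[CH:4]=[CH:3]\[CH2:2][CH2:5][CH:1]=[CH2:7]`. Reading across the arrow, C5-C2 forms and C7-C4 breaks. C1-C7 rises to a double bond, as does C4-C3, while C5-C1 and C3-C2 each drop to a single bond. At the transition state the reacting atoms form a ring of six atoms, a boat in both members. The group stands on C4 itself, one of the two atoms of the breaking bond.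

How far apart do the two barriers come out? At the transition state, what has become of the bond on that carbon, and of the new bond at the other end of the chain? Which charges on the reacting atoms differ? Where does each member end up?

Terms for the board, then: what follows is electronic energy at ωB97M-V/def2-TZVP on geometries from B3LYP-D3(BJ)/def2-SVP in the gas phase wherever nothing else is named, with each barrier counted from the reactant at its lowest located minimum. Likewise, by bond order is meant the Wiberg bond order in the IAO basis, by charge the IAO charge, at B3LYP-D3(BJ)/def2-SVP.

In the calculation, the tert-butoxy member has a barrier of 45.9 kcal/mol in electronic energy above the reactant at its lowest located minimum at ωB97M-V/def2-TZVP//B3LYP-D3(BJ)/def2-SVP in the gas phase for the tert-butoxy member. The nitro member comes to a barrier of 46.9 kcal/mol in electronic energy above the reactant at its lowest located minimum at ωB97M-V/def2-TZVP//B3LYP-D3(BJ)/def2-SVP in the gas phase for the nitro member. Side by side, the barrier in electronic energy above the reactant at its lowest located minimum at ωB97M-V/def2-TZVP//B3LYP-D3(BJ)/def2-SVP in the gas phase of the tert-butoxy member lies 1.1 kcal/mol below that of the nitro member.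

Now the breaking bond, the one that touches the group. Setting it against the forming bond in the tert-butoxy member, we find that C7-C4 is further along than C5-C2 at the transition state of the tert-butoxy member. Turning to the nitro member, at the transition state of the nitro member, C5-C2 is less advanced than C7-C4. Across the pair, the two members are about the same in the share of its change in bond order that C5-C2 has made, the share of its change in bond order that C7-C4 has made and the charge on C2, all at the transition state. We note as well that the transition state is central in both members.

Next we look at the carbon that carries the group, where the charge on C4 at the transition state of the tert-butoxy member, 0.08 e, is more positive than that at the transition state of the nitro member, -0.11 e. At the other end of the breaking bond, the charge on C7 at the transition state of the tert-butoxy member, -0.30 e, is more negative than that at the transition state of the nitro member, -0.25 e. On the carbon that takes up the new bond, the charge on C5 at the transition state of the nitro member, -0.23 e, is more positive than that at the transition state of the tert-butoxy member, -0.28 e.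

At the end of the step the group stands on the double bond C4-C3 in both members. For the two products, the reaction energy in electronic energy between the separate, relaxed molecules of the two sides at ωB97M-V/def2-TZVP//B3LYP-D3(BJ)/def2-SVP in the gas phase for the nitro member, 2.8 kcal/mol, is higher than that for the tert-butoxy member, -3.3 kcal/mol.

We close on the barriers, where the barrier in electronic energy above the reactant at its lowest located minimum at B3LYP-D3(BJ)/def2-SVP in the gas phase for the nitro member, 37.9 kcal/mol, and that for the tert-butoxy member, 37.5 kcal/mol, are about the same.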